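`NC(=O)C1C[CH2:2]1.N=[C:1]=[CH2:5]`

Notes to self. C2 is a ring methylene carbon of a cyclopropane, carrying H2, and its neighbour in the ring bears a primary amide group; C1 is the central carbon of a ketenimine, double-bonded on one side to the methylene end C5 and on the other to a nitrogen bearing one hydrogen. The reaction as drawn: `NC(=O)C1C[CH2:2]1.N=[C:1]=[CH2:5]>>[H]/N=[C:1](/[CH3:5])[CH:2]1CC1C(N)=O`. This step is classed by the bonds that change in it: a carbon-carbon bond forms, a carbon-hydrogen bond forms, a carbon-hydrogen bond breaks and a carbon-carbon double bond becomes a single bond; the other members are steps that start from two molecules, taken from a public data set and computed anew, that share this pattern. Membership goes by the changing bonds and by which of them share an atom, not by what else the molecules bear; the largest member has 10 non-hydrogen atoms. On the cyclopropane, C2 has two hydrogens, H2 being one of them, and no other substituent. The third ring carbon is a plain methylene as well. On the ketenimine, C5 carries two hydrogens and C1 carries none. H2 passes from the ring to the methylene end: C2-H2 breaks and C5-H2 forms. In the same step C2-C1 forms, joining the ring carbon to the central ketenimine carbon, and C5-C1 drops to a single bond. At the saddle point the reacting atoms C1, C2, C5 and H2 form a ring of four atoms. The product is an imine: C1 now bears a methyl group, which is C5 with the former H2 on it, and the cyclopropane carbon C2. C2 now bears C1 in place of H2. Counted from the separated molecules: electronic energies, gas phase, geometries from B3LYP-D3(BJ)/def2-SVP throughout. This step's barrier reads 71.6 kcal/mol at B3LYP/def2-SVP and 66.1 kcal/mol at B3LYP-D3(BJ)/def2-SVP, a move by -5.5 kcal/mol. Among the 86 steps of its class computed alike the median move is -5.7 kcal/mol; between -7.4 kcal/mol and -4.2 kcal/mol lie eight of ten: this step lies inside that span. The barrier at B3LYP/def2-SVP with the class's median added came within 1.7 kcal/mol of the barrier at B3LYP-D3(BJ)/def2-SVP in eight of ten or more of these steps: allow for as much on a next step of the class. With nothing added this step's barrier at B3LYP/def2-SVP lies 5.5 kcal/mol from the one at B3LYP-D3(BJ)/def2-SVP; the class's median brings it to 65.9 kcal/mol, which is 0.2 kcal/mol off: within the allowance. This step is one of the 86 steps counted.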